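As drawn, both reactants are five-membered rings holding two ring nitrogens and a ring carbonyl group. The parent is `CC1=NC=NC1=O`, and its step is `C[C:3]1=N[CH:1]=[N:8][C:5]1=O>>C[C:3]1=N[CH:1]1[N:8]=[C:5]=O`. C3 carries a methyl group in both members, C5 is the carbonyl carbon, and C1 sits between the two ring nitrogens. Between reactant and product C5-C3 breaks and a new bond C3-C1 forms, so a three-membered ring results and C5 remains attached through N8 alone, as an isocyanate group. The four reacting atoms make a four-membered ring at the saddle point. The one change in the pair is the group on C1: hydrogen in one member, methyl in `CC1=NC(=O)C(C)=N1`. It therefore stands directly on an atom that receives a bond.

The forecaster reasoned that a methyl group on C1 would act in two opposing directions. It thought that the group would stabilise the planar reactant somewhat by conjugation, which by itself should make the barrier greater. The forecaster argued that C1 would be electron-deficient at the transition state, and that an alkyl group should stabilise such a carbon better than hydrogen would. It also expected the methyl group to compress the angle at C1 and ease closure onto C3. The forecaster concluded that the two stabilising effects should outweigh the first, and that the margin should be small.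

For the energies, energies are given in electronic energy at B3LYP-D3/TZVP in the gas phase, unless something else is named, and a barrier is counted from the reactant as the data set optimised it on its own. The energies are the RGD1 data set's own, at B3LYP-D3/TZVP; the set assigned each saddle point to its reaction with a trained classifier and reports no path followed from any of them at a DFT level; bond orders and charges are ours, at B3LYP-D3(BJ)/def2-SVP on the data set's geometries. The calculation finds that the barrier in electronic energy at B3LYP-D3/TZVP in the gas phase (above the reactant as the data set optimised it on its own) of the methyl member lies 1.1 kcal/mol above that of the hydrogen member. On the ranking of the two barriers: the blind forecast that the methyl member would have the lower barrier does not hold: the barrier in electronic energy at B3LYP-D3/TZVP in the gas phase (above the reactant as the data set optimised it on its own) for the methyl member, 67.2 kcal/mol, is higher than that for the hydrogen member, 66.1 kcal/mol. On the size of the gap: the blind forecast of 1.5 kcal/mol for the gap by which the methyl member would lie below the other, both barriers taken in electronic energy at B3LYP-D3/TZVP in the gas phase (above the reactant as the data set optimised it on its own), came out 2.6 kcal/mol too large.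

The two saddle points can now be set side by side; bond orders are Wiberg bond orders in the IAO basis and charges are IAO charges, at B3LYP-D3(BJ)/def2-SVP on the data set's geometries. The changed group stands on C1. The bond to ask about next is the one that forms there, and the calculation gives that the share of its change in bond order that C3-C1 has made at the transition state of the hydrogen member, 47%, and the share of its change in bond order that C1-C3 has made at the transition state of the methyl member, 48%, are about the same. For the breaking bond, the share of its change in bond order that C5-C3 has made at the transition state of the methyl member, 81%, is smaller than that at the transition state of the hydrogen member, 89%. Within each member, at the transition state of the hydrogen member, C5-C3 is further along than C3-C1, and at the transition state of the methyl member, C5-C3 is further along than C1-C3. As to position, the transition state is late in both members.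

The charges on the reacting carbons come next, with the substituted atom taken at the head of the list: the charge on C1 at the transition state of the methyl member, 0.36 e, is more positive than that at the transition state of the hydrogen member, 0.20 e. At the carbonyl carbon, the charge on C5 at the transition state of the methyl member, 0.52 e, is more negative than that at the transition state of the hydrogen member, 0.56 e. At the other partner of the new bond, the charge on C3 at the transition state of the methyl member, -0.03 e, is more positive than that at the transition state of the hydrogen member, -0.06 e.

What remains is the energy of the product side, where the calculation gives that the reaction energy in electronic energy at B3LYP-D3/TZVP in the gas phase (between the molecules of the two sides, each as the data set optimised it on its own) for the hydrogen member, 14.4 kcal/mol, is lower than that for the methyl member, 20.3 kcal/mol.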